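`C[C:3](=[CH2:8])[CH2:5][S@@:4](C)=[N:7]C(=O)c1ccccc1`

C8-N7 has to form and C5-S4 has to break in `C[C:3](=[CH2:8])[CH2:5][S@@:4](C)=[N:7]C(=O)c1ccccc1>>C[C:3]([CH2:8][N:7](C(=O)c1ccccc1)[S:4]C)=[CH2:5]`. C3-C5 rises to a double bond. C8-C3 drops to a single bond, and so does S4-N7. As drawn, from left to right, this step is a [2,3] rearrangement of an allyl sulfilimine to an N-allyl sulfenamide. S4 starts out bonded to C5, to a methyl carbon and to N7. In the product it keeps the methyl carbon and N7, and N7 keeps its benzoyl group.

This step has a saddle point, and I want its height. But height above what, and in which kind of energy? How far does each thermal term move the number? Does the standard state touch it? Where does the count begin? And where does the step end up? I take these in turn.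

I need a convention before any number. I fix the setting, unless another is named: electronic energy, ωB97M-V/def2-TZVP//B3LYP-D3(BJ)/def2-SVP, the gas phase, with a barrier measured from the reactant at its lowest located minimum. With that in place, the calculation gives a 28.2 kcal/mol barrier at ωB97M-V/def2-TZVP//B3LYP-D3(BJ)/def2-SVP in the gas phase, in electronic energy, above the reactant at its lowest located minimum. That is my reference.

Now the kinds of energy, one at a time. Zero-point energy is the vibrational energy a molecule keeps even in its lowest vibrational state. Including it, I get a 27.1 kcal/mol barrier at ωB97M-V/def2-TZVP//B3LYP-D3(BJ)/def2-SVP in the gas phase, in electronic energy with zero-point energy, above the reactant at its lowest located minimum. At B3LYP-D3(BJ)/def2-SVP in the gas phase, electronic energy with zero-point energy in place of electronic energy lowers the barrier, counted from the reactant at its lowest located minimum, by 1.1 kcal/mol.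

Next on the line, I write down a 26.9 kcal/mol barrier at ωB97M-V/def2-TZVP//B3LYP-D3(BJ)/def2-SVP in the gas phase, in enthalpy, above the reactant at its lowest located minimum. At B3LYP-D3(BJ)/def2-SVP in the gas phase, enthalpy in place of electronic energy lowers the barrier, counted from the reactant at its lowest located minimum, by 1.3 kcal/mol.

Then free energy, starting with harmonic modes. That treatment comes to a 27.6 kcal/mol barrier at ωB97M-V/def2-TZVP//B3LYP-D3(BJ)/def2-SVP in the gas phase, in free energy (harmonic, 1 atm), above the reactant at its lowest located minimum. At B3LYP-D3(BJ)/def2-SVP in the gas phase, free energy (harmonic, 1 atm) in place of electronic energy moves the barrier, counted from the reactant at its lowest located minimum, by 0.6 kcal/mol: the two values count as about the same.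

Now I change how the low modes are handled. The treatment after Grimme brings a 27.3 kcal/mol barrier at ωB97M-V/def2-TZVP//B3LYP-D3(BJ)/def2-SVP in the gas phase, in free energy (low modes after Grimme, 1 atm), above the reactant at its lowest located minimum. At B3LYP-D3(BJ)/def2-SVP in the gas phase, free energy (low modes after Grimme, 1 atm) in place of electronic energy moves the barrier, counted from the reactant at its lowest located minimum, by 0.9 kcal/mol: the two values count as about the same.

The standard state comes last on this line. I switch it for both treatments. The harmonic one now stands at a 27.6 kcal/mol barrier at ωB97M-V/def2-TZVP//B3LYP-D3(BJ)/def2-SVP in the gas phase, in free energy (harmonic, 1 M), above the reactant at its lowest located minimum. With low modes after Grimme, I have a 27.3 kcal/mol barrier at ωB97M-V/def2-TZVP//B3LYP-D3(BJ)/def2-SVP in the gas phase, in free energy (low modes after Grimme, 1 M), above the reactant at its lowest located minimum.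

Where does the count begin? This step starts from one molecule, with no partners to separate. The minimum at the reactant end of the path is a starting point of its own. Counting from there, I note a 28.2 kcal/mol barrier at ωB97M-V/def2-TZVP//B3LYP-D3(BJ)/def2-SVP in the gas phase, in electronic energy, above the minimum at the reactant end of the path.

Now the far end of the path. The step has a reaction energy of -18.9 kcal/mol at B3LYP-D3(BJ)/def2-SVP in the gas phase, in electronic energy, between the minima at the two ends of the path. It also has a reaction energy of -13.1 kcal/mol at ωB97M-V/def2-TZVP//B3LYP-D3(BJ)/def2-SVP in the gas phase, in electronic energy, between the minima at the two ends of the path.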